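`CC[CH:2]=[C:7]=O.COC(C)=[C:6]=[O:3]`

Let us start with what stands on the board. On one molecule, C2 carries an ethyl group and one hydrogen and is double-bonded to C7, and C7 holds an oxygen by a second double bond. On the other molecule, C6 is double-bonded to O3, and the carbon next to C6 carries a methyl group and a methoxy group. We write the step out: `CC[CH:2]=[C:7]=O.COC(C)=[C:6]=[O:3]>>CC[C@@H:2]1[C:7](=O)[O:3]/[C:6]1=C(\C)OC`.

The step drawn here, read from left to right, is a [2+2] cycloaddition of two ketenes to a 4-alkylidene beta-lactone (the diketene type).

Reading the drawing, C2-C6 forms and C7-O3 forms. C2-C7 drops to a single bond, and C6-O3 drops to a single bond. The product is drawn with a four-membered ring. Its double bond outside the ring joins C6 to the carbon with the methyl and methoxy groups.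

How high should the climb be? The forecaster reasoned that two stable cumulenes would have to bend out of linearity. It also expected the methyl and methoxy groups near C6 and the ethyl group on C2 to push the barrier up. On the energy of the whole step, the forecaster reasoned that two cumulated double bonds would be traded for two new single bonds and a conjugated enol ether and ester array. It expected the four-membered ring to give back part of that gain and the methoxy group to add some stabilization. It concluded that the reaction would be clearly downhill.

Now we fix our bookkeeping: barriers are counted from the separated molecules; unless something else is named they are given in electronic energy, in the gas phase, at ωB97M-V/def2-TZVP//B3LYP-D3(BJ)/def2-SVP. The calculation gives a 12.1 kcal/mol barrier in electronic energy above the separated molecules at ωB97M-V/def2-TZVP//B3LYP-D3(BJ)/def2-SVP in the gas phase.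

The blind forecast of 30.0 kcal/mol for the barrier in electronic energy above the separated molecules at ωB97M-V/def2-TZVP//B3LYP-D3(BJ)/def2-SVP in the gas phase came out 17.9 kcal/mol too high.

Zero-point energy comes next, and we write a 13.4 kcal/mol barrier in electronic energy with zero-point energy above the separated molecules at ωB97M-V/def2-TZVP//B3LYP-D3(BJ)/def2-SVP in the gas phase. Enthalpy follows, with a 12.7 kcal/mol barrier in enthalpy above the separated molecules at ωB97M-V/def2-TZVP//B3LYP-D3(BJ)/def2-SVP in the gas phase.

The free energy of activation is the free-energy gap between the saddle point and its starting state, the quantity that enters the rate constant. Here we have a 26.7 kcal/mol barrier in free energy (harmonic, 1 atm) above the separated molecules at ωB97M-V/def2-TZVP//B3LYP-D3(BJ)/def2-SVP in the gas phase. With the low modes after Grimme we write a 27.0 kcal/mol barrier in free energy (low modes after Grimme, 1 atm) above the separated molecules at ωB97M-V/def2-TZVP//B3LYP-D3(BJ)/def2-SVP in the gas phase. The other standard state brings a 24.8 kcal/mol barrier in free energy (harmonic, 1 M) above the separated molecules at ωB97M-V/def2-TZVP//B3LYP-D3(BJ)/def2-SVP in the gas phase. Grimme's treatment at that standard state gives a 25.1 kcal/mol barrier in free energy (low modes after Grimme, 1 M) above the separated molecules at ωB97M-V/def2-TZVP//B3LYP-D3(BJ)/def2-SVP in the gas phase.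

Now the starting point of the count. Next we count a 15.7 kcal/mol barrier in electronic energy above the complex of the two partners at ωB97M-V/def2-TZVP//B3LYP-D3(BJ)/def2-SVP in the gas phase. The same complex serves for a 20.1 kcal/mol barrier in free energy (harmonic, 1 atm) above the complex of the two partners at ωB97M-V/def2-TZVP//B3LYP-D3(BJ)/def2-SVP in the gas phase.

Where does the step lead? We find a reaction energy in electronic energy between the separate, relaxed molecules of the two sides at ωB97M-V/def2-TZVP//B3LYP-D3(BJ)/def2-SVP in the gas phase that comes to -41.7 kcal/mol.

The blind forecast of -21.0 kcal/mol for the reaction energy in electronic energy between the separate, relaxed molecules of the two sides at ωB97M-V/def2-TZVP//B3LYP-D3(BJ)/def2-SVP in the gas phase came out 20.7 kcal/mol too high.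

We also write down a reaction energy in electronic energy between the minima at the two ends of the path at B3LYP-D3(BJ)/def2-SVP in the gas phase that comes to -35.4 kcal/mol. The last entry is a reaction energy in electronic energy between the minima at the two ends of the path at ωB97M-V/def2-TZVP//B3LYP-D3(BJ)/def2-SVP in the gas phase that comes to -37.7 kcal/mol.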